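What happens to the barrier of this ring closure when the ethyl group on the alkene is swapped for an ethoxy group?

Start with the drawings. The ethyl member is `CC(C)/[CH:4]=[S+:8]/[O-:3].CC[C:1](C)=[CH2:5]>>CC[C@@:1]1(C)[C@H:4](C(C)C)[S:8][O:3][CH2:5]1`, and the ethoxy member is `CC(C)/[CH:4]=[S+:8]/[O-:3].CCO[C:1](C)=[CH2:5]>>CCO[C@@:1]1(C)[C@H:4](C(C)C)[S:8][O:3][CH2:5]1`. Both share the three-atom unit `CC(C)/[CH:4]=[S+:8]/[O-:3]`, which runs from C4 through S8 to O3, with an isopropyl group on C4. The alkene has two ends: a methylene end, C5, and an inner carbon, C1, which bears a methyl group and the group that varies. Two bonds form, C4-C1 and O3-C5. C4-S8 drops to a single bond, and C1-C5 drops to a single bond. The ring in the product holds five atoms: C1, C4, S8, O3 and C5.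

The group that changes sits directly on C1, an atom that gains a bond. In the ethyl member a carbon is attached to C1, and in the ethoxy member an oxygen is.

The forecaster reasoned that the oxygen on C1 would push electron density into the double bond. It thought that the largest share would land on C5. The forecaster argued that any positive charge building on C1 would be stabilized by the neighbouring oxygen. The forecaster judged that the ethoxy alkene would be a better donor toward the carbon-sulfur part of the three-atom unit. The forecaster concluded that the ethoxy member should have the lower barrier, and it guessed a size for the gap.

The level is ωB97M-V/def2-TZVP//B3LYP-D3(BJ)/def2-SVP in the gas phase and the energies are given in electronic energy, unless something else is named; a barrier is counted from the separated molecules. The blind forecast that the ethoxy member would have the lower barrier does not hold: the barrier in electronic energy above the separated molecules at ωB97M-V/def2-TZVP//B3LYP-D3(BJ)/def2-SVP in the gas phase for the ethyl member, 24.0 kcal/mol, is lower than that for the ethoxy member, 29.5 kcal/mol. On the size of the gap, the blind forecast of 4.0 kcal/mol for the gap by which the ethoxy member would lie below the other, both barriers taken in electronic energy above the separated molecules at ωB97M-V/def2-TZVP//B3LYP-D3(BJ)/def2-SVP in the gas phase, came out 9.5 kcal/mol too large.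

For the swap on C1, the barrier in electronic energy above the separated molecules at ωB97M-V/def2-TZVP//B3LYP-D3(BJ)/def2-SVP in the gas phase of the ethoxy member lies 5.5 kcal/mol above that of the ethyl member.

Now take each transition state one bond at a time. The group that changed stands on C1. The bond to ask about next is C4-C1, the new bond at that atom. C4-C1 at the transition state of the ethyl member, 2.26 Å, is longer than that bond at the transition state of the ethoxy member, 2.21 Å. The other new bond, O3-C5, closes at the methylene end of the alkene. O3-C5 at the transition state of the ethyl member, 2.09 Å, is longer than that bond at the transition state of the ethoxy member, 2.05 Å.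

How far has each bond come? By bond order is meant the Wiberg bond order in the IAO basis, at B3LYP-D3(BJ)/def2-SVP. C4-C1 and O3-C5 are about equally far along at the transition state of the ethyl member, and at the transition state of the ethoxy member, C4-C1 and O3-C5 are about equally far along. Across the pair, the two members are about the same in the mean share of their change in bond order that the two forming bonds have made and the synchronicity, all at the transition state.

Where does the step end? The ethyl member closes to `CC[C@]1(C)COS[C@H]1C(C)C`, and the ethoxy member closes to `CCO[C@]1(C)COS[C@H]1C(C)C`. The reaction energy in electronic energy between the separate, relaxed molecules of the two sides at ωB97M-V/def2-TZVP//B3LYP-D3(BJ)/def2-SVP in the gas phase for the ethyl member, -31.5 kcal/mol, is lower than that for the ethoxy member, -25.8 kcal/mol.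

Finally, the two barriers can be read a second time: the barrier in electronic energy above the separated molecules at B3LYP-D3(BJ)/def2-SVP in the gas phase for the ethoxy member, 16.8 kcal/mol, is higher than that for the ethyl member, 12.4 kcal/mol.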